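Let us put the reactant on the board, `C[C@@:9]12OC[C@@H:7]1[CH2:3][CH2:1]2`, and the product beside it, `C[C:9](OC[CH:7]=[CH2:3])=[CH2:1]`. We begin with what sits on the reacting atoms. C9 carries a methyl group and the ring oxygen, and it is bonded to both C7 and C1. C7 carries one hydrogen and the methylene group that leads round to the oxygen. C1 and C3 are plain methylene carbons, joined to each other. So C9, C7, C3 and C1 make up a four-membered carbon ring, and it shares the C9-C7 edge with a second four-membered ring that holds the oxygen.

Now the product. The oxygen is still attached to C9 and still attached to its methylene group, and that methylene is still on C7. What has gone is the carbon ring. C9-C7 breaks, and C1-C3 breaks. C9-C1 rises to a double bond, and C3-C7 rises to a double bond. We end with an open chain, two alkene ends linked through the ether oxygen.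

At the saddle point the reacting atoms form a ring of four atoms. What is open for us? How high does the energy go along the way? Where on the path does the transition state lie? How long are the two breaking bonds there, and what is left of them at the product end of the stretch?

Two conventions, so that we all speak the same language: unless something else is named, an energy here is an electronic energy at B3LYP-D3(BJ)/def2-SVP in the gas phase, and a barrier is counted from the minimum at the reactant end of the path. And by bond order is meant the Wiberg bond order in the IAO basis.

We walk the path from the reactant end and stop at the top, with our eyes on the two opposite edges of the carbon ring. In the calculation, at 61% of the stretch of the path in which the bonds change the electronic energy at B3LYP-D3(BJ)/def2-SVP in the gas phase is 90.9 kcal/mol above the minimum at the reactant end of the path, with C9-C7 at 1.90 Å (bond order 0.41), C1-C3 at 2.02 Å (0.41). As for the position of that summit, judged by how far the bond changes have come, the transition state is central. On the manner of the change we have a plain statement as well: along the path the bonds change in one stage.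

That summit is the height of the step, and the optimised path shows a 90.9 kcal/mol barrier in electronic energy above the minimum at the reactant end of the path at B3LYP-D3(BJ)/def2-SVP in the gas phase. A single-point energy on the same geometries yields a 94.1 kcal/mol barrier in electronic energy above the minimum at the reactant end of the path at ωB97M-V/def2-TZVP//B3LYP-D3(BJ)/def2-SVP in the gas phase.

Next we go on past the top toward the open chain and look again at the same two edges, now asking what remains of them and where the energy stands. Computed for that place, at 96% of the stretch of the path in which the bonds change the electronic energy at B3LYP-D3(BJ)/def2-SVP in the gas phase is 71.1 kcal/mol above the minimum at the reactant end of the path, with C9-C7 at 2.08 Å (bond order 0.07), C1-C3 at 2.19 Å (0.06).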